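`c1ccc([N-:8][N+:1]#[CH:9])cc1.Fc1ccc([C:6]#[CH:2])cc1>>Fc1ccc(-[c:6]2[n:8](-c3ccccc3)[n:1][cH:9][cH:2]2)cc1`

`c1ccc([N-:8][N+:1]#[CH:9])cc1.c1ccc([C:6]#[CH:2])nc1>>c1ccc(-[n:8]2[n:1][cH:9][cH:2][c:6]2-c2ccccn2)cc1`

The two reactions shown share their class: either one, taken from left to right as drawn, is a 1,3-dipolar cycloaddition of a nitrile imine to an alkyne.

One change separates the two: the group on C6 is a 4-fluorophenyl ring in the 4-fluorophenyl member and a 2-pyridyl ring in the 2-pyridyl member. Left-hand side of each: two separate molecules. The nitrile imine is common to both members. It has a phenyl ring and a formal negative charge on N8, a formal positive charge on N1, and a triple bond from N1 to C9, which carries one hydrogen. The partner is a terminal alkyne: C2 carries one hydrogen and is triple-bonded to C6, and C6 carries the varied group. Right-hand side of each: one molecule, built on a five-membered ring that runs C6, N8, N1, C9, C2 and back to C6.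

Two bonds are new on the right: C9-C2 and N8-C6. Gone are the triple bonds between C9 and N1 and between C2 and C6; each of those atom pairs remains bonded, now within the ring. The formal charges on N8 and N1 are gone too.

The varied group sits directly on C6, an atom whose bonds change, on both sides. On the left C6 is an alkyne carbon; on the right it is a ring carbon next to N8, the nitrogen with the phenyl ring. In each group, a ring carbon is the atom bonded to C6. In the 2-pyridyl member the pyridine nitrogen is next to that carbon; in the 4-fluorophenyl member the fluorine is para to it.

The structures of reactants and products were optimised once, at B3LYP-D3(BJ)/def2-SVP, and both levels use them; the reaction energies compared are electronic ones, for the gas phase; a difference of 1.0 kcal/mol or less is too close to call; above that, the lower reaction energy is the more negative or less positive one; for both members the reaction energy is taken between the separate, relaxed molecules of the two sides, right-hand side less left-hand side.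

At B3LYP/def2-SVP the 4-fluorophenyl member shows a reaction energy of -97.3 kcal/mol, the 2-pyridyl member one of -99.5 kcal/mol, so that the 2-pyridyl member lies 2.2 kcal/mol lower.

The 4-fluorophenyl member's reaction energy at B3LYP-D3(BJ)/def2-SVP amounts to -106.6 kcal/mol, the 2-pyridyl member's to -108.5 kcal/mol: a difference of 1.9 kcal/mol, and the 2-pyridyl member lies lower.

On paper, the 2-pyridyl member's reaction forwards and the 4-fluorophenyl member's backwards add up to an exchange, whose energy is the 2-pyridyl member's reaction energy less the 4-fluorophenyl member's.

The shifts from B3LYP/def2-SVP to B3LYP-D3(BJ)/def2-SVP are -9.3 kcal/mol (the 4-fluorophenyl member) and -9.0 kcal/mol (the 2-pyridyl member); the difference was -2.2 kcal/mol and becomes -1.9 kcal/mol: a change of 0.3 kcal/mol.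

The count for this class covers 190 pairs built from 199 reactions: 0.5 kcal/mol is the median size of a difference's change, 7.4 kcal/mol that of a reaction energy's shift; in eight pairs out of ten the change is 1.1 kcal/mol or less; for the 147 pairs that can be ranked at B3LYP/def2-SVP, the ranking at B3LYP-D3(BJ)/def2-SVP is the same in 132, reversed in none and too close to call in 15; this pair was itself counted for the class.

Given a further pair from this class, take the difference as it stands at B3LYP/def2-SVP and use that value at B3LYP-D3(BJ)/def2-SVP: eight pairs out of ten stay within 1.1 kcal/mol; the ranking is kept in 132 of 147 ranked pairs; a difference changes by 0.5 kcal/mol in the median, a reaction energy on its own shifts by 7.4 kcal/mol: at least twice as much; the accuracy of either level is not what these counts test.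

In this pair the difference changes by 0.3 kcal/mol, within the rule's 1.1 kcal/mol; and the 2-pyridyl member keeps the lower reaction energy from B3LYP/def2-SVP to B3LYP-D3(BJ)/def2-SVP.

How often such an estimate holds was counted on some computed cases of the class; for further cases it may hold less often.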